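A: Six atoms carry every change in `[CH2:3]=[C:2](C)[O:6][CH2:7]/[CH:1]=[CH:8]/C`: C3, C2, O6, C7, C1 and C8. C3 is the methylene end of the vinyl ether, C2 bears a methyl group and O6, and O6 is tied through C7 to the C1-C8 double bond, whose C8 end bears the other methyl group.

B: Then walk round the chain. What happens to each link?

A: C3-C8 forms and O6-C7 breaks. C2-O6 rises to a double bond, giving the ketone. C7-C1 rises to a double bond, giving the terminal vinyl group. C3-C2 drops to a single bond. C1-C8 drops to a single bond. The product is `[CH2:7]=[CH:1][C@H:8](C)[CH2:3][C:2](C)=[O:6]`, and C8 has become a stereocentre.

B: And the shape at the saddle point?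

A: There the reacting atoms form a ring of six atoms, in a boat. Saddle point and minima were optimised at B3LYP-D3(BJ)/def2-SVP in the gas phase.

B: How high is the barrier, and what does the step release? State your convention.

A: Gladly: unless something else is named, an energy here is an electronic energy at B3LYP-D3(BJ)/def2-SVP in the gas phase, and a barrier is counted from the reactant at its lowest located minimum. The calculation finds a barrier in electronic energy above the reactant at its lowest located minimum at B3LYP-D3(BJ)/def2-SVP in the gas phase that comes to 30.3 kcal/mol. For the whole step it yields a reaction energy in electronic energy between the separate, relaxed molecules of the two sides at B3LYP-D3(BJ)/def2-SVP in the gas phase that comes to -16.8 kcal/mol.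

B: What do single points on those geometries say? Take the other basis set, dispersion term kept.

A: That yields a barrier in electronic energy above the reactant at its lowest located minimum at B3LYP-D3(BJ)/6-31G(d)//B3LYP-D3(BJ)/def2-SVP in the gas phase that comes to 28.6 kcal/mol. Put as a shift, going from B3LYP-D3(BJ)/def2-SVP to B3LYP-D3(BJ)/6-31G(d)//B3LYP-D3(BJ)/def2-SVP, in electronic energy in the gas phase, lowers the barrier, counted from the reactant at its lowest located minimum, by 1.7 kcal/mol. The step as a whole has a reaction energy in electronic energy between the separate, relaxed molecules of the two sides at B3LYP-D3(BJ)/6-31G(d)//B3LYP-D3(BJ)/def2-SVP in the gas phase that comes to -17.8 kcal/mol.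

B: And the neighbouring level?

A: The single points show a barrier in electronic energy above the reactant at its lowest located minimum at B3LYP/6-31G(d)//B3LYP-D3(BJ)/def2-SVP in the gas phase that comes to 32.6 kcal/mol. Against the geometry's own level, going from B3LYP-D3(BJ)/def2-SVP to B3LYP/6-31G(d)//B3LYP-D3(BJ)/def2-SVP, in electronic energy in the gas phase, raises the barrier, counted from the reactant at its lowest located minimum, by 2.3 kcal/mol. Between the two sides lies a reaction energy in electronic energy between the separate, relaxed molecules of the two sides at B3LYP/6-31G(d)//B3LYP-D3(BJ)/def2-SVP in the gas phase that comes to -16.2 kcal/mol.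

B: One name remains. What does it give?

A: Computed there is a barrier in electronic energy above the reactant at its lowest located minimum at ωB97X-D/def2-TZVP//B3LYP-D3(BJ)/def2-SVP in the gas phase that comes to 35.7 kcal/mol, beside a reaction energy in electronic energy between the separate, relaxed molecules of the two sides at ωB97X-D/def2-TZVP//B3LYP-D3(BJ)/def2-SVP in the gas phase that comes to -18.8 kcal/mol. As for the shift, going from B3LYP-D3(BJ)/def2-SVP to ωB97X-D/def2-TZVP//B3LYP-D3(BJ)/def2-SVP, in electronic energy in the gas phase, raises the barrier, counted from the reactant at its lowest located minimum, by 5.4 kcal/mol.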